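Look at the step as drawn, `O=[C:9]=[CH:6]F.Clc1ccccc1[CH:7]=[O:3]>>O=[C:9]1[C@H:6](F)[C@H:7](c2ccccc2Cl)[O:3]1`, and read off the groups on its reacting atoms. As drawn, from left to right, this step is a [2+2] cycloaddition of a ketene with a carbonyl compound to a beta-lactone.

What do you have on the left? There are two molecules. The ketene `O=[C:9]=[CH:6]F` has a fluorine on C6, and C6 is doubly bonded to C9, the central carbon of the ketene. The carbonyl compound `[O:3]=[CH:7]c1ccccc1Cl` is an aldehyde: C7 is doubly bonded to O3, and C7 also carries a benzene ring. That ring has a chlorine on the ring carbon next to the one attached to C7.

And on the right? The product `O=C1O[C@@H](c2ccccc2Cl)[C@H]1F` is one molecule, a beta-lactone with a four-membered ring.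

Which bonds are new? You can find two. C6-C7 forms, and it joins the fluorine-bearing carbon of the ketene to the aldehyde carbon. C9-O3 forms as well, and it joins the central carbon of the ketene to the aldehyde oxygen.

Which bonds are gone? Nothing is cut outright, because the atoms of each old double bond remain joined. C6-C9 drops to a single bond, and C7-O3 drops to a single bond.

What else does the drawing tell you? On the right, it gives a defined configuration at C6 and at C7.

Both reaction energies are differences between the separate, relaxed molecules of the two sides, product side less reactant side; in this class two molecules become one; geometries, harmonic frequencies and energies are all computed at B3LYP-D3(BJ)/def2-SVP in the gas phase. The correction of this step is +4.5 kcal/mol: its reaction energy is -42.2 kcal/mol in electronic energy and -37.7 kcal/mol with zero-point energy. Zero-point energy is what vibrations hold even at absolute zero; two molecules end as one, so free motion has turned into further vibrations, and the product side holds more zero-point energy. Class aside, over 22,029 computed steps in which two molecules become one, none larger than 28 non-hydrogen atoms, +4.5 kcal/mol is the median correction, and from +3.4 kcal/mol to +5.6 kcal/mol lie four in five; for a similar step of a class not counted here: add 4.5 kcal/mol to its electronic reaction energy; margin 1.1 kcal/mol. That count is mostly of cycloadditions, though, and a whole class of any kind can lie outside its margin. Set apart as this class, 383 counted steps show a median correction of +4.8 kcal/mol, with +4.2 kcal/mol to +5.2 kcal/mol for four in five; this step's own correction lies inside that range. The reaction energy with zero-point energy of a further step of this class is estimated by its electronic reaction energy plus 4.8 kcal/mol, the margin being 0.6 kcal/mol, that range's farthest reach from its median; such a margin covers the correction alone and says nothing of how accurate either reaction energy is. On this step the rule by the count of molecules gives -37.7 kcal/mol, which is the computed value to the tenth. The class's rule, worked likewise: -42.2 kcal/mol plus 4.8 kcal/mol gives -37.4 kcal/mol, 0.3 kcal/mol from the computed -37.7 kcal/mol, inside the class's margin of 0.6 kcal/mol; of the two the rule by the count of molecules lands nearer.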